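`[c:1]12[n:9](-[c:2]3[c:5](cc(OC)c[c:8]3[O:3]C)[Cl:10])[cH:7]nc1c(N(CCCC)CC)nc(C)[n:6]2`

A pyrimidine ring fused to an imidazole ring forms the bicyclic part of this molecule, and a benzene ring hangs on its nitrogen N9 through the lone link N9-C2: `[c:1]12[n:9](-[c:2]3[c:5](cc(OC)c[c:8]3[O:3]C)[Cl:10])[cH:7]nc1c(N(CCCC)CC)nc(C)[n:6]2`. Both energies and geometries rest on OrbMol v2, which is a neural network potential. The pyrimidine ring carries a methyl group and a tertiary amino group with butyl and ethyl chains, and these stand away from the link. The benzene ring carries a third substituent, a methoxy group on the carbon opposite C2. No bond forms or breaks: this is the passage of two linked aromatic rings through a common plane. The axis of the motion is N9-C2, and each end of it has a pair of ring neighbours: C1 and C7 on the bicyclic side, C5 and C8 on the benzene side. Next to the axis, C7 bears a hydrogen, C1 belongs to a fused ring, C8 bears a methoxy group and C5 bears a chlorine.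

Which atoms meet on the way? Going through the plane brings C1 past C8 and C7 past C5. How far apart do the ring nitrogen N6, bonded to C1, and the methoxy oxygen O3 stay? What separates H7 from Cl10? Does the axis region give way, and what does the passage cost?

At the start the twist of one ring against the other is about 75°, at the transition state 5°, at the end about 75°. The dihedral angle C1-N9-C2-C5 measures -179° at the saddle. Where C1 passes C8, N6···O3 closes to 2.52 Å at the saddle. Where C7 passes C5, H7···Cl10 closes to 2.23 Å in the transition state. The potential mimics ωB97M-V/def2-TZVPD. At the start N9-C2 is 1.41 Å, at the saddle point 1.45 Å, at the end 1.41 Å. The angle N9-C2-C5 passes from 122° through 124° at the transition state to 122°. Gas-phase electronic energy is meant, measured from the starting minimum. The passage has a barrier of 27.5 kcal/mol. The path began from one starting conformer. End minus start is 0.1 kcal/mol, too little to call one the lower. The passage with C1 facing C5 was not computed.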